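`CC(C)/[CH:7]=[S+:4]/[O-:6].c1coc([C:1]#[CH:3])n1>>CC(C)[C@H:7]1[S:4][O:6][C:1](c2ncco2)=[CH:3]1`

`Clc1ccc(/[CH:7]=[S+:4]/[O-:6])cc1.c1coc([C:1]#[CH:3])n1>>Clc1ccc([C@H:7]2[S:4][O:6][C:1](c3ncco3)=[CH:3]2)cc1`

The two reactions shown share their class: either one, taken from left to right as drawn, is a 1,3-dipolar cycloaddition of a sulfine (a thiocarbonyl oxide) to an alkyne.

The isopropyl member and the 4-chlorophenyl member take the same alkyne: C1 and C3 are joined by a triple bond, with an oxazole ring on C1, attached through its carbon between nitrogen and oxygen, and a hydrogen on C3. The other molecule on each left-hand side is a sulfine, with C7 double-bonded to S4 and O6 on S4. S4 is drawn with a positive formal charge and O6 with a negative one. Each right-hand side holds one molecule, a ring of five atoms that runs C7, S4, O6, C1, C3 and back to C7, and it carries no formal charges. The changes in bonding are the same in both members. C7-C3 forms, and O6-C1 forms. C7-S4 drops to a single bond, and C3-C1 drops to a double bond. One group is changed from one member to the other, and it sits on C7, an atom whose bonds change. In the isopropyl member, C7 carries an isopropyl group, attached through the carbon that bears the two methyl groups. In the 4-chlorophenyl member, C7 carries a 4-chlorophenyl group, attached through a ring carbon, with the chlorine at the opposite corner of that benzene ring. C7 holds its group on the left-hand side and on the right-hand side alike.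

Reaction energies are ranked with their signs, the more negative being the lower, and not ranked at 1.0 kcal/mol or less apart; what is compared throughout is the electronic reaction energy at B3LYP-D3(BJ)/def2-SVP; the same structures, those optimised in the gas phase, are used in both media; right-hand side less left-hand side, taken between the separate, relaxed molecules of the two sides: that is either member's reaction energy.

The isopropyl member's reaction energy in the gas phase amounts to -68.1 kcal/mol, the 4-chlorophenyl member's to -63.4 kcal/mol: a difference of 4.7 kcal/mol, and the isopropyl member lies lower.

In a conductor-like polarizable continuum model of acetonitrile, -62.9 kcal/mol is computed as the reaction energy of the isopropyl member, -58.7 kcal/mol as that of the 4-chlorophenyl member; the two differ by 4.2 kcal/mol, with the isopropyl member the lower.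

On paper, the 4-chlorophenyl member's reaction forwards and the isopropyl member's backwards add up to an exchange, whose energy is the 4-chlorophenyl member's reaction energy less the isopropyl member's.

The shifts from the gas phase to the conductor-like model of acetonitrile are +5.2 kcal/mol (the isopropyl member) and +4.7 kcal/mol (the 4-chlorophenyl member); with its sign, the difference is +4.7 kcal/mol before and +4.2 kcal/mol after the change, 0.5 kcal/mol apart.

The count for this class covers 566 pairs built from 461 reactions: a reaction energy shifts by 4.7 kcal/mol in the median, a difference by 0.5 kcal/mol (sizes only); eight in ten differences change by 1.0 kcal/mol at most; for the 435 pairs that can be ranked in the gas phase, the ranking in the conductor-like model of acetonitrile is the same in 411, reversed in 1 and too close to call in 23; this pair is part of that count.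

Given a further pair from this class, carry the difference in the gas phase over unchanged; eight times out of ten the difference in the conductor-like model of acetonitrile lies within 1.0 kcal/mol of that; the lower member stays the lower in 411 of 435 pairs that can be ranked; single reaction energies are shifted at least twice as much, 4.7 kcal/mol against 0.5 kcal/mol in the median; the counts compare one setting with the other and give no verdict on the continuum model.

Carried over unchanged, this pair's difference would be off by 0.5 kcal/mol, within the 1.0 kcal/mol allowed; the ranking is the same both times: the isopropyl member lies lower in the gas phase and in the conductor-like model of acetonitrile.

How often such an estimate holds was counted on some computed cases of the class; for further cases it may hold less often.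

A basis as small as def2-SVP describes oxidised sulfur poorly. With the geometries unchanged, a better level, ωB97M-V/def2-TZVP, gives gas-phase reaction energies of -55.7 kcal/mol for the isopropyl member and -54.5 kcal/mol for the 4-chlorophenyl member. In acetonitrile, by the same solvent shifts as above, they become -50.5 kcal/mol for the isopropyl member and -49.8 kcal/mol for the 4-chlorophenyl member, so there the two reaction energies are too close to rank.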